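Picture yourself with nothing but two drawings, `C=[CH:2][N:5]1[NH:7][C:6]1=C` and `C=[CH:2][N@@H+:7]1[N-:5][C:6]1=C`. The forecaster thought of a migration on seeing them: it pictured the vinyl group walking from one ring nitrogen to its neighbour. You can read the frame for that off the drawings yourself. The reactant is a three-membered ring of two nitrogens and one carbon. The ring carbon C6 bears a methylene group outside the ring, N5 bears the vinyl group through C2, and N7 bears a hydrogen. In the step N5-C2 breaks and N7-C2 forms, and the ring atoms stay joined to one another as before. What does that leave on the two nitrogens? In the product as drawn, N7 keeps its hydrogen and carries a positive formal charge, and N5 carries a negative one.

From there the forecaster reasoned toward the energy. It argued that a charge-separated product from an uncharged reactant should lie uphill in the gas phase. It also reasoned that a carbon migrating across two neighbouring nitrogens would find no good bonding arrangement, since the lone pairs of both nitrogens would repel the bridging electrons. Although conjugation can spread the negative charge from N5 onto the methylene carbon, the forecaster mistakenly thought that neither the methylene group nor the vinyl group could do much to steady either charge. A costly climb was therefore expected.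

And the look of the saddle point? The forecaster pictured a bridge, with the migrating carbon expected to be partly bound to both nitrogens. It reasoned that an uphill step should have a late, product-like transition state. The new bond should then be the shorter of the two partial bonds, and the breaking bond should be the longer one.

Now you can follow the calculation, geometry to begin with. How long are these bonds when they are whole? The optimised minima have N5-C2 at 1.41 Å at the reactant end of the path and N7-C2 at 1.43 Å at the product end of the path. At the saddle point, take the new bond: the structure there shows N7-C2 at 1.68 Å at the transition state. The forecast of 1.85 Å for N7-C2 is 0.17 Å longer than the calculated value. The other arm of the bridge comes out as N5-C2 at 1.73 Å. For that arm, the forecast of 2.00 Å for N5-C2 is 0.27 Å longer than the calculated value.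

Is this really the motion of a carbon passing between two nitrogens? The saddle point has a single imaginary frequency of 777i cm-1, and in that vibration N7-C2 makes up 50% of the stretching of the two forming and breaking bonds in the imaginary mode.

How far has each bond come? A convention is needed here: bond orders are Wiberg bond orders in the IAO basis and charges are IAO charges. The bridge carries a bond order of 0.59 for N7-C2 at the transition state and a bond order of 0.53 for N5-C2. Set against the whole change of each bond, N7-C2 stands at 58% of its change in bond order, and N5-C2 stands at 51% of its change in bond order. The average is stated directly: the two forming and breaking bonds have made 55% of their change in bond order on average. Along with it goes a synchronicity of 0.93 at the transition state, and along the path the bonds change in one stage. On where the saddle point sits between the two ends, the blind forecast that the transition state would be late does not hold: this is a central transition state.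

You may also ask about the ring bond beside the nitrogen that is left behind. The computed structure gives a bond order of 1.19 for N5-C6 at the transition state. The charges on that nitrogen are -0.17 e on N5 at the reactant end of the path and -0.26 e on N5 at the transition state. On the receiving nitrogen they are -0.32 e on N7 at the reactant end of the path and -0.20 e on N7 at the transition state.

That leaves the energies, and a word on how they are counted: unless something else is named, an energy here is an electronic energy at B3LYP-D3(BJ)/def2-SVP in the gas phase, and a barrier is counted from the minimum at the reactant end of the path. What separates the two minima? The path connects them with a 16.9 kcal/mol reaction energy in electronic energy between the minima at the two ends of the path at B3LYP-D3(BJ)/def2-SVP in the gas phase. How high is the pass between them? Two other functionals on the same structures yield a 65.2 kcal/mol barrier in electronic energy above the minimum at the reactant end of the path at M06-2X/def2-TZVP//B3LYP-D3(BJ)/def2-SVP in the gas phase and a 65.3 kcal/mol barrier in electronic energy above the minimum at the reactant end of the path at ωB97M-V/def2-TZVP//B3LYP-D3(BJ)/def2-SVP in the gas phase. The method that produced the structures itself yields a 66.8 kcal/mol barrier in electronic energy above the minimum at the reactant end of the path at B3LYP-D3(BJ)/def2-SVP in the gas phase. The blind forecast of 45.0 kcal/mol for the barrier in electronic energy above the minimum at the reactant end of the path at B3LYP-D3(BJ)/def2-SVP in the gas phase lies 21.8 kcal/mol under the calculated value.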